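In the pyrone `O=c1o[cH:9][cH:4][cH:1][cH:3]1`, C3 stands next to the ring carbonyl carbon, and C9 is bonded to the ring oxygen. In the alkene `CN(C)C(=O)[C:5](C)=[CH2:6]`, C5 bears a methyl group and the dimethylamide group, while C6 is a methylene end. The step is drawn as `O=c1o[cH:9][cH:4][cH:1][cH:3]1.CN(C)C(=O)[C:5](C)=[CH2:6]>>CN(C)C(=O)[C@:5]1(C)[C@H:3]2C(=O)O[C@H:9]([CH:4]=[CH:1]2)[CH2:6]1`. As drawn, from left to right, this step is a Diels-Alder reaction of a 2-pyrone with an alkene. Two bonds form, C3-C5 and C9-C6, and C5-C6 drops to a single bond. Within the pyrone ring, C1-C4 rises to a double bond, while C3-C1 and C4-C9 drop to single bonds. The ring oxygen and the carbonyl carbon then bridge C3 and C9 in the product, and C5 carries four carbon neighbours.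

The forecaster reasoned that the pyrone ring would be a poor diene. It thought the ring's delocalization would have to be surrendered at the transition state. The forecaster judged the alkene only weakly activated, since the nitrogen lone pair would compete with the alkene for the amide carbonyl. The forecaster expected the methyl group on C5 to hinder bond formation to C3. Each of these should push the barrier up. For the reaction energy, the forecaster reasoned that trading two pi bonds for two new single bonds should release energy. It argued that the lost delocalization and the new bicyclic bridge would eat into that gain.

For the energies that follow, barriers are counted from the separated molecules; unless something else is named they are given in electronic energy, in the gas phase, at ωB97M-V/def2-TZVP//B3LYP-D3(BJ)/def2-SVP. The calculation arrives at a barrier in electronic energy above the separated molecules at ωB97M-V/def2-TZVP//B3LYP-D3(BJ)/def2-SVP in the gas phase that comes to 23.4 kcal/mol. The blind forecast of 27.0 kcal/mol for the barrier in electronic energy above the separated molecules at ωB97M-V/def2-TZVP//B3LYP-D3(BJ)/def2-SVP in the gas phase was 3.6 kcal/mol too high.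

The vibrational ground state enters with a barrier in electronic energy with zero-point energy above the separated molecules at ωB97M-V/def2-TZVP//B3LYP-D3(BJ)/def2-SVP in the gas phase that comes to 24.7 kcal/mol. The next kind of energy brings a barrier in enthalpy above the separated molecules at ωB97M-V/def2-TZVP//B3LYP-D3(BJ)/def2-SVP in the gas phase that comes to 24.1 kcal/mol. The free energy of activation is the difference in Gibbs free energy between the saddle point and the separated reactants at a given temperature and standard state. On that scale the step has a barrier in free energy (harmonic, 1 atm) above the separated molecules at ωB97M-V/def2-TZVP//B3LYP-D3(BJ)/def2-SVP in the gas phase that comes to 38.1 kcal/mol. A different treatment of the low modes produces a barrier in free energy (low modes after Grimme, 1 atm) above the separated molecules at ωB97M-V/def2-TZVP//B3LYP-D3(BJ)/def2-SVP in the gas phase that comes to 38.8 kcal/mol. A change of standard state gives a barrier in free energy (harmonic, 1 M) above the separated molecules at ωB97M-V/def2-TZVP//B3LYP-D3(BJ)/def2-SVP in the gas phase that comes to 36.2 kcal/mol. With both changes in place the step has a barrier in free energy (low modes after Grimme, 1 M) above the separated molecules at ωB97M-V/def2-TZVP//B3LYP-D3(BJ)/def2-SVP in the gas phase that comes to 36.9 kcal/mol.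

That leaves the question of where the step leads. The path closes with a -14.4 kcal/mol reaction energy in electronic energy between the minima at the two ends of the path at B3LYP-D3(BJ)/def2-SVP in the gas phase. Its counterpart is a -21.7 kcal/mol reaction energy in electronic energy between the minima at the two ends of the path at ωB97M-V/def2-TZVP//B3LYP-D3(BJ)/def2-SVP in the gas phase. The balance of the step shows a -29.0 kcal/mol reaction energy in electronic energy between the separate, relaxed molecules of the two sides at ωB97M-V/def2-TZVP//B3LYP-D3(BJ)/def2-SVP in the gas phase. The blind forecast of -21.0 kcal/mol for the reaction energy in electronic energy between the separate, relaxed molecules of the two sides at ωB97M-V/def2-TZVP//B3LYP-D3(BJ)/def2-SVP in the gas phase was 8.0 kcal/mol too high.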